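Which groups sit on the reacting atoms, and which sit next to them? The structures answer that before any energy is needed. One reaction is drawn as `C1C[C:2](=[CH2:3])[C:5]1=[CH2:7].COCC[CH:1]=[O:8]>>COCC[C@H:1]1[CH2:7][C:5]2=[C:2](CC2)[CH2:3][O:8]1`, and the other as `C1C[C:2](=[CH2:3])[C:5]1=[CH2:7].CCOC[CH:1]=[O:8]>>CCOC[C@@H:1]1[CH2:7][C:5]2=[C:2](CC2)[CH2:3][O:8]1`. Both use the diene `[CH2:7]=[C:5]1CC[C:2]1=[CH2:3]`, which offers its two methylene ends, C3 and C7. The aldehyde offers C1 and O8. C7 is joined to C1 and C3 is joined to O8, so a ring closes. Each aldehyde keeps its hydrogen on C1 and carries a chain there, and the one change lies in that chain. In the ethoxy member, `CCOC[CH:1]=[O:8]`, the carbon next to C1 bears the ether oxygen. In the methoxymethyl member, `COCC[CH:1]=[O:8]`, the carbon next to C1 is a plain methylene, and the ether oxygen sits one carbon beyond it.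

What should such a change do? The forecaster reasoned that electrons would flow from the diene into the carbonyl. The forecaster argued that a more electron-poor C1 should give a lower barrier. An ether oxygen one carbon away from C1 should pull density out of C1 by induction. Through two saturated carbons that pull would be much diluted. The forecaster concluded that the ethoxy member would have the lower barrier, with a gap set by that one carbon of inductive reach.

Unless something else is named, barriers are counted from the separated molecules and given in electronic energy, in the gas phase, at ωB97M-V/def2-TZVP//B3LYP-D3(BJ)/def2-SVP. The blind forecast that the ethoxy member would have the lower barrier holds: the barrier in electronic energy above the separated molecules at ωB97M-V/def2-TZVP//B3LYP-D3(BJ)/def2-SVP in the gas phase for the methoxymethyl member, 27.3 kcal/mol, is higher than that for the ethoxy member, 23.4 kcal/mol. On the size, the blind forecast of 1.5 kcal/mol for the gap by which the ethoxy member would lie below the other, both barriers taken in electronic energy above the separated molecules at ωB97M-V/def2-TZVP//B3LYP-D3(BJ)/def2-SVP in the gas phase, came out 2.4 kcal/mol too small. What does the one change do to the barrier, then, counted from one member to the other? The barrier in electronic energy above the separated molecules at ωB97M-V/def2-TZVP//B3LYP-D3(BJ)/def2-SVP in the gas phase of the ethoxy member lies 3.9 kcal/mol below that of the methoxymethyl member.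

An energy difference leaves open what the bonds are doing, and that has to be looked at directly. How long are the two forming bonds at each saddle point? The optimised structures have lengths of 1.99 Å for C7-C1 and 2.05 Å for C3-O8 at the transition state of the methoxymethyl member, and lengths of 1.96 Å for C7-C1 and 2.09 Å for C3-O8 at the transition state of the ethoxy member. Do those lengths and the progress of the bonds set the members apart? Bond orders are Wiberg bond orders in the IAO basis, at B3LYP-D3(BJ)/def2-SVP. Beginning with the bond at C1, the atom beside the change, the two members are about the same in the C7-C1 distance, the share of its change in bond order that C7-C1 has made and the share of its change in bond order that C3-O8 has made, all at the transition state. That leaves the length of the bond at the oxygen: C3-O8 at the transition state of the methoxymethyl member, 2.05 Å, is shorter than that bond at the transition state of the ethoxy member, 2.09 Å.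

Within each member, which of the two bonds has come further? At the transition state of the methoxymethyl member, C7-C1 is further along than C3-O8, and at the transition state of the ethoxy member, C7-C1 is further along than C3-O8. Where on the path does the saddle point stand? The transition state is central in both members.

Where does the step end? The reaction energy in electronic energy between the separate, relaxed molecules of the two sides at ωB97M-V/def2-TZVP//B3LYP-D3(BJ)/def2-SVP in the gas phase for the ethoxy member, -24.4 kcal/mol, is lower than that for the methoxymethyl member, -21.9 kcal/mol. And what do the barriers look like at the level of the geometries? The barrier in electronic energy above the separated molecules at B3LYP-D3(BJ)/def2-SVP in the gas phase for the ethoxy member, 17.0 kcal/mol, is lower than that for the methoxymethyl member, 22.1 kcal/mol.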